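The forecaster judged the aldehyde to be an ordinary aliphatic one, with no activating group and no Lewis acid to help it. Let us write on the board what prompted that thought: `C/[CH:9]=[CH:4]/[CH:3]=[CH:2]/Cl.c1coc(C[CH:7]=[O:8])c1>>C[C@H:9]1[CH:4]=[CH:3][C@@H:2](Cl)[O:8][C@@H:7]1Cc1ccco1`. As drawn, from left to right, this step is a hetero-Diels-Alder reaction of a diene with a heterodienophile. Partner A is `C/[CH:9]=[CH:4]/[CH:3]=[CH:2]/Cl`, which bears C2, C3, C4 and C9, and partner B is `[O:8]=[CH:7]Cc1ccco1`, which bears C7 and O8.

Reading the drawing, we see a methyl group on C9, a chlorine on C2 and a furan ring carried on a methylene arm at C7. Two bonds form, C9-C7 and C2-O8. The product is a six-membered ring that holds O8. C4-C3 rises to a double bond, while C9-C4, C3-C2 and C7-O8 drop to single bonds.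

Now let us follow the forecaster's line of thought at an unhurried pace. The forecaster reasoned that C7 should be only a mild electrophile. The forecaster judged the diene to be only weakly polarized. The forecaster concluded that such a pair should face a barrier above that of a simple all-carbon case.

The forecaster reasoned that C9 should be the more nucleophilic end of the diene, meeting C7 as nucleophile meets electrophile. The forecaster expected C9-C7 to be the shorter of the two contacts at the saddle point. The forecaster assumed that the small oxygen should bond to C2 later, leaving C2-O8 the longer contact. The forecaster pictured one forming bond well along and the other still loose. The forecaster concluded that the saddle point should lie central between reactants and product, with the shift of the double bonds partway done.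

Now we open the calculation and take things one at a time. For everything that comes next, unless the sentence names something else, read every energy as electronic energy at ωB97M-V/def2-TZVP on geometries from B3LYP-D3(BJ)/def2-SVP in the gas phase and every barrier as measured from the separated molecules. We are on the exo path, where the reacting atoms form a ring of six atoms. We start with the height of the climb. The calculation gives a barrier that comes to 24.1 kcal/mol above the separated molecules, in electronic energy at ωB97M-V/def2-TZVP//B3LYP-D3(BJ)/def2-SVP in the gas phase. The blind forecast of 29.0 kcal/mol for the barrier in electronic energy above the separated molecules at ωB97M-V/def2-TZVP//B3LYP-D3(BJ)/def2-SVP in the gas phase lies 4.9 kcal/mol over the calculated value. And the whole step, from one side of the arrow to the other? It comes out as a reaction energy that comes to -32.9 kcal/mol between the separate, relaxed molecules of the two sides, in electronic energy at ωB97M-V/def2-TZVP//B3LYP-D3(BJ)/def2-SVP in the gas phase.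

Let us go to the saddle point itself, which carries a single imaginary frequency of 541i cm-1. The optimised structure has C9-C7 measuring 2.04 Å at the transition state. The forecast of 2.05 Å for C9-C7 is 0.01 Å longer than the calculated value and counts as a hit. On the carbon-oxygen side we write down C2-O8 measuring 2.01 Å. The forecast of 2.35 Å for C2-O8 is 0.34 Å longer than the calculated value. For comparison, the path ends with C9-C7 measuring 1.53 Å at the product end of the path, beside C2-O8 measuring 1.37 Å.

Next we turn to the frontier orbitals of the two molecules. The gap from the HOMO of partner A to the LUMO of partner B at B3LYP-D3(BJ)/def2-SVP, 5.2 eV, and the gap from the HOMO of partner B to the LUMO of partner A at B3LYP-D3(BJ)/def2-SVP, 5.2 eV, are about the same. A word on our bookkeeping before we go on: bond orders are Wiberg bond orders in the IAO basis and charges are IAO charges, at B3LYP-D3(BJ)/def2-SVP. Charge comes first, and here partner A has given up 0.22 e of charge at the transition state, while partner B has taken up 0.22 e of charge at the transition state.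

What do the bonds look like at this point? We write down C9-C7 with a bond order of 0.48 at the transition state and C2-O8 with a bond order of 0.35. Along the old diene chain we note C9-C4 with a bond order of 1.36, C4-C3 with a bond order of 1.46 and C3-C2 with a bond order of 1.40. The carbonyl carries C7-O8 with a bond order of 1.42. How far has each forming bond come? C9-C7 has made 49% of its change in bond order, and C2-O8 has made 33% of its change in bond order. On average the two forming bonds stand at 41% of their change in bond order. The blind forecast that the transition state would be central holds: the saddle point is central.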